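`C[C:7](O)=[O:3].N[C:9](N)=[CH2:5]`

Which bonds among C7, C9, O3 and C5 have to be made and broken in `C[C:7](O)=[O:3].N[C:9](N)=[CH2:5]>>C[C@@:7]1(O)[O:3][CH2:5][C:9]1(N)N`, and what barrier does this step have in two kinds of calculation? This step is classed by the bonds that change in it: a carbon-carbon bond forms, a carbon-oxygen bond forms, a carbon-carbon double bond becomes a single bond and a carbon-oxygen double bond becomes a single bond; the other members are steps that start from two molecules, taken from a public data set and computed anew, that share this pattern. For the class it counts which bonds change and which of them share an atom, nothing else in the molecules; no member has more than 10 non-hydrogen atoms.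

One molecule, `C[C:7](=[O:3])O`, is acetic acid: C7 is its carboxyl carbon, bearing a methyl group and a hydroxyl group, and O3 is its carbonyl oxygen, double-bonded to C7. The other, `[CH2:5]=[C:9](N)N`, is an ethene with two amino groups on C9 and a methylene end at C5. Two bonds form between the molecules: C7-C9 joins the carboxyl carbon to the carbon with the amino groups, and O3-C5 joins the carbonyl oxygen to the methylene end. Within the molecules, C9-C5 drops to a single bond and C7-O3 drops to a single bond. At the saddle point the reacting atoms form a ring of four atoms. The product is an oxetane, with a new four-membered ring of one oxygen and three carbons. In it C7 is a stereocentre as drawn, bearing the methyl group, the hydroxyl group, O3 and C9, while C9 bears the two amino groups and C5 is a methylene carbon between O3 and C9.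

Gas phase, electronic energies, barriers from the separated molecules; the geometries come from B3LYP-D3(BJ)/def2-SVP. The barrier of this step: 77.2 kcal/mol at M06-2X/def2-TZVP; 76.3 kcal/mol at ωB97M-V/def2-TZVP; the move, -0.9 kcal/mol. That move has a median of -1.5 kcal/mol in its class (193 steps computed alike) and runs from -2.3 kcal/mol to -0.9 kcal/mol in eight of ten: this step lies at the upper edge of that span. What carries over to a next step computed alike is the barrier at M06-2X/def2-TZVP plus the class's median, with an allowance of 0.8 kcal/mol, as an estimate of the barrier at ωB97M-V/def2-TZVP: the sum lay that near in eight of ten or more of the steps counted. With nothing added this step's barriers at M06-2X/def2-TZVP and at ωB97M-V/def2-TZVP lie 0.9 kcal/mol apart; once the median is added the distance is 0.6 kcal/mol (the sum: 75.7 kcal/mol): within the allowance. This step is one of the 193 steps counted.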